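For `C[C:4]1=[C:10](c2ccc(F)cc2)[CH2:8][CH:1]=[CH:3][CH2:11]1>>C[c:4]1[c:10](-c2ccc(F)cc2)[cH:8][cH:1][cH:3][cH:11]1.[H][H]`, which bonds have to be made and broken, and what barrier does the step carry?

As drawn, from left to right, this step is a loss of dihydrogen from a cyclohexa-1,4-diene to an arene.

H8-H11 has to be made, and H8-C8 and C11-H11 have to be broken: one bond forms and two break in the same step. The reactant is a six-membered carbon ring, with C4, C10, C8, C1, C3 and C11 in that order around it, and C4-C10 and C1-C3 are its two double bonds as drawn. C8 and C11 are its two methylene carbons, each bonded to two hydrogens. They stand opposite each other in the ring, with C10 and C4 on one side and C1 and C3 on the other. H8 is on C8 and H11 is on C11, so the two hydrogens that pair up come from different ring carbons. The ring neighbours of C8 are C10 and C1; those of C11 are C4 and C3. C4 carries a methyl group, C10 carries a para-fluorophenyl group, and C1 and C3 each carry one hydrogen. C4 and C10 are neighbours, so the two substituents stand on adjacent ring carbons.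

Four ring bonds gain double-bond character: C8-C10, C8-C1, C4-C11 and C11-C3. C10-C4 and C3-C1, the two drawn double bonds, become bonds of the arene ring. What is new in the product is that arene ring, in which C8 and C11 each bear one hydrogen, and a separate molecule of dihydrogen made of H8 and H11.

Barriers from the reactant at its lowest located minimum, in electronic energy, in the gas phase, on geometries optimised at B3LYP-D3(BJ)/def2-SVP.

45.3 kcal/mol at B3LYP-D3(BJ)/def2-SVP, 49.3 kcal/mol at ωB97M-V/def2-TZVP: this step's barrier moves by +4.0 kcal/mol between the two.

The class's own record, 73 steps computed alike: a median move of +3.6 kcal/mol, eight of ten from +3.2 kcal/mol to +4.0 kcal/mol: this step lies at the upper edge of that span.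

What to allow for on a next step of this class computed alike: 0.4 kcal/mol around the barrier at B3LYP-D3(BJ)/def2-SVP with the class's median added, as in eight of ten or more of these steps.

Tried on this step: 48.9 kcal/mol expected, 49.3 kcal/mol found at ωB97M-V/def2-TZVP: off by 0.4 kcal/mol, inside the allowance.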